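Which bonds change when this diazo compound meets this alkene, and how high is the barrier wherever it gets quoted?

Each molecule on the left of this scheme carries an acetyl group right at a reacting carbon: `CC(=O)[CH:2]=[N+:5]=[N-:1].CC(=O)[C:4](C)=[CH2:6]>>CC(=O)[C@@H:2]1[N:5]=[N:1][C@:4](C)(C(C)=O)[CH2:6]1`. Let us go through it patiently, atom by atom. Take the diazo compound `CC(=O)[CH:2]=[N+:5]=[N-:1]`. C2 bears one hydrogen and the acetyl group, and it is doubly bonded to N5. N5 carries a positive formal charge and is doubly bonded to the terminal N1, which carries a negative formal charge. The chain therefore has two reacting ends, C2 and N1.

Now take the alkene `[CH2:6]=[C:4](C)C(C)=O`. C4 bears a methyl group and an acetyl group and has no hydrogen. C6 is a methylene end, joined to C4 by the double bond.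

Next, read the right side of the arrow, the product `CC(=O)[C@H:2]1[CH2:6][C@@:4](C)(C(C)=O)[N:1]=[N:5]1`, to see which ends meet. C2 is bonded to C6 there, and N1 is bonded to C4. So C2-C6 is a new bond, N1-C4 is a new bond, and two bonds form. C2-N5 drops to a single bond, and C6-C4 drops to a single bond. N5 and N1 carry no formal charge in the product. The product holds a ring of five atoms, running C2, N5, N1, C4, C6 and back to C2. At the transition state, the reacting atoms form a ring of five atoms as well.

Energies are electronic, at B3LYP-D3(BJ)/def2-SVP; the barrier is counted from the complex of the two partners; each number in a solvent rests on single points at the gas-phase geometries and is set against the gas phase; 0.5 kcal/mol or less counts as about the same. For this step, the calculation finds a barrier of 15.2 kcal/mol in the gas phase. The acetyl group on C2 stays bonded to C2 in the drawn product. For acetonitrile, the conductor-like model raises the barrier by 0.5 kcal/mol; SMD raises it by 0.3 kcal/mol: both count as about the same as in the gas phase. The methyl and acetyl groups on C4 stay on C4 in the drawn product. For toluene, the conductor-like model raises the barrier by 0.3 kcal/mol; SMD raises it by 0.2 kcal/mol: both count as about the same as in the gas phase. N5 and N1 stand next to each other in the ring, joined by a double bond as drawn. Between the two solvents in the conductor-like model the barrier differs by 0.2 kcal/mol, which counts as about the same. Charges are IAO charges. The labelled atoms are C2, N5 and N1 of the diazo unit and C4 and C6 of the alkene double bond: C2-C6 and N1-C4 form, C2-N5 and C6-C4 drop to single bonds, and N5-N1 is drawn double on both sides of the arrow. The labelled atoms bear 0.23 e less charge, whatever its sign, at the transition state than at the reactant end of the path. Of every 100 steps computed alike whose labelled atoms bear over 0.10 e less charge, signs aside, at the transition state, acetonitrile in the conductor-like model lowers the barrier in 31, leaves it about the same in 36 and raises it in 33: this step is one of the 36 with about the same barrier; in SMD acetonitrile leaves this step's barrier about the same.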